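`Fc1ccccc1[C:7]1(c2ccccc2F)[N:3]=[N:8][CH2:4][S:5]1`

Two fluorophenyl rings sit on the reacting carbon C7, each with its fluorine on the ring carbon next to the one bonded to C7. The other reacting carbon, C4, is a methylene group, and the sulfur S5 is its neighbour. The reaction as drawn is `Fc1ccccc1[C:7]1(c2ccccc2F)[N:3]=[N:8][CH2:4][S:5]1>>Fc1ccccc1[C-:7](c1ccccc1F)[S+:5]=[CH2:4].[N:3]#[N:8]`.

As drawn, from left to right, this step is a loss of dinitrogen from a 2,5-dihydro-1,3,4-thiadiazole to a reactive thiocarbonyl ylide, which goes on to a thiirane in the Barton-Kellogg olefination.

What is the molecule on the left? `Fc1ccccc1[C:7]1(c2ccccc2F)[N:3]=[N:8][CH2:4][S:5]1` is a neutral five-membered ring of C7, N3, N8, C4 and S5. N3 and N8 are joined by a double bond; N3 is bonded to C7 and N8 to C4, while S5 links C4 with C7. C7 carries four bonds to heavy atoms: one to N3, one to S5 and one to each fluorophenyl ring.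

What stands on the right? There are two separate molecules. `[N:3]#[N:8]` is dinitrogen, made of N3 and N8 alone. `[CH2:4]=[S+:5][C-:7](c1ccccc1F)c1ccccc1F` is an open chain of C7, S5 and C4, with both fluorophenyl rings on C7. As drawn, C7 bears a formal negative charge and S5 a formal positive charge, and the molecule is neutral overall.

Which bonds are gone, and which are new? C4-N8 breaks and N3-C7 breaks: these are the two bonds that tied the nitrogen pair into the ring. No bond joins two atoms that were unbonded on the left. C4-S5, single on the left, rises to a double bond, with C4 as the methylene end of the chain. N3 and N8, doubly bonded on the left, are triply bonded on the right. C7 has three bonds as drawn on the right.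

A reaction energy is the difference between the separate, relaxed molecules of the two sides; the comparison is of electronic energies in the gas phase; one set of geometries, optimised at B3LYP-D3(BJ)/def2-SVP, serves both levels.

For this step the calculation gives a reaction energy of -3.7 kcal/mol at B3LYP/def2-SVP and of 1.4 kcal/mol at B3LYP-D3(BJ)/def2-SVP: a shift of +5.1 kcal/mol; the reaction energy's sign turns between the two levels.

In this class, with 31 steps counted, the shift has a median of +5.2 kcal/mol, eight of ten from +3.3 kcal/mol to +6.1 kcal/mol; this step is among those counted and lies inside that span.

On a further step of the class, the estimate of the reaction energy at B3LYP-D3(BJ)/def2-SVP is the value at B3LYP/def2-SVP plus 5.2 kcal/mol, usually to within 1.9 kcal/mol, that span's farthest reach from its median; it is the shift's spread that the margin measures: how near either level comes to the true value is another matter.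

Applied to this step, the rule turns -3.7 kcal/mol into 1.5 kcal/mol (plus 5.2 kcal/mol); the value computed at B3LYP-D3(BJ)/def2-SVP is 1.4 kcal/mol, 0.1 kcal/mol away, inside the margin.

How often such an estimate holds was counted on some computed cases of the class; for further cases it may hold less often.

B3LYP-D3(BJ)/def2-SVP puts this step's reaction energy too high: on the same geometries ωB97M-V/def2-TZVP gives -1.7 kcal/mol. In electronic energy the step then lies too near zero to be called uphill or downhill.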